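The bonds to be made and broken carry their atom labels in the drawn reaction: `O=[c:7]1[o:5][c:4](C2CC2)[n:9][s:1]1>>O=[C:7]=[O:5].C1CC1[C:4]#[N+:9][S-:1]`. The step drawn here, read from left to right, is a loss of carbon dioxide from a 1,3,4-oxathiazol-2-one to a nitrile sulfide.

Two bonds break: C4-O5 and S1-C7. No bond forms between atoms that were apart, since every bond of the products is already present in the reactant. The other two changes are changes of order on bonds that stay in place: C7-O5 rises to a double bond, and C4-N9 is drawn as a triple bond in the product.

The starting material, `O=[c:7]1[o:5][c:4](C2CC2)[n:9][s:1]1`, is one five-membered ring. Going round it from sulfur, the ring atoms are S1, C7, O5, C4 and N9, and N9 closes back onto S1. C7 is the carbonyl carbon: it stands between S1 and O5 and carries an oxygen outside the ring, the one oxygen in the drawing that has no label. C4 stands between O5 and N9 and carries the only substituent in the molecule, a cyclopropyl group, which is a three-membered carbon ring joined to C4 by a single bond. S1 and N9 carry nothing beyond their ring neighbours. The carbons of the cyclopropyl group have no labels, and none of their bonds changes as drawn. The reactant has no formal charges as drawn.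

The five-membered ring is gone in the products, and one molecule has become two. C7 is now the centre of carbon dioxide, `O=C=O`, with a double bond to each oxygen. The other product, `[S-:1][N+:9]#[C:4]C1CC1`, is an open chain with S1 at its end: N9 bears a formal plus charge and S1 a formal minus charge.

Counted from the reactant at its lowest located minimum; in this class one molecule passes through the saddle point; all at B3LYP-D3(BJ)/def2-SVP, geometries and harmonic frequencies too, as an ideal gas at 298.15 K and 1 atm. From electronic to Gibbs free energy a barrier adds three changes: zero-point energy, thermal enthalpy, and entropy times minus the temperature. In electronic energy 34.1 kcal/mol, in free energy 30.1 kcal/mol: this reaction's correction comes to -4.0 kcal/mol. One molecule keeps its translation and nearly all its rotation: the entropy term alone comes to -2.3 kcal/mol. In the 197 reactions counted for this class the median correction is -3.4 kcal/mol, four in five from -4.0 kcal/mol to -2.9 kcal/mol; here it lies at the lower end of that range. For a further reaction of the class: its electronic barrier less 3.4 kcal/mol, margin 0.6 kcal/mol: enough in at least four of five counted reactions. Here: 34.1 kcal/mol less 3.4 kcal/mol leaves 30.7 kcal/mol, against 30.1 kcal/mol computed: 0.6 kcal/mol apart, inside the margin.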